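The one bond that has to be made in `C/[N:9]=[C:8](\C1CC1)[CH-:1][N+:4]#[C:7]C1CC1>>C[n:9]1[c:8](C2CC2)[cH:1][n:4][c:7]1C1CC1` is C7-N9, and no bond has to be broken. In the reactant, N9 carries a methyl group and is joined by a double bond to C8, which also bears a cyclopropyl group. C8 is bonded to C1, the carbon with one hydrogen and the formal negative charge. C1 is bonded to N4, which holds the formal positive charge and is joined by a triple bond to C7, the carbon with the other cyclopropyl group. The open chain N9, C8, C1, N4, C7 has N9 and C7 as its two ends, so joining them closes a ring. The product is neutral and contains a five-membered ring, with both cyclopropyl groups on ring carbons and the methyl group on a ring nitrogen. In a Kekulé drawing of the product, C1-C8 rises to a double bond and C8-N9 drops to a single bond, while C7-N4, triple in the reactant, stands in the ring as a double bond. As drawn, from left to right, this step is a ring closure of a C-imidoyl nitrile ylide to an imidazole.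

The saddle point and the minima on both sides were optimised at B3LYP-D3(BJ)/def2-SVP in gas phase; ωB97X-D/6-311+G(d,p) and ωB97X-D/def2-TZVP enter as single points on those structures. Two questions are open. How high is the barrier to closing the ring? And how far does that number differ from level to level?

Throughout, energies are given in electronic energy at B3LYP-D3(BJ)/def2-SVP in the gas phase and a barrier is counted from the reactant at its lowest located minimum, unless something else is named. Going from B3LYP-D3(BJ)/def2-SVP to ωB97X-D/6-311+G(d,p)//B3LYP-D3(BJ)/def2-SVP, in electronic energy in the gas phase, moves the barrier, counted from the reactant at its lowest located minimum, by 0.5 kcal/mol: the two values count as about the same. With the other basis set, going from B3LYP-D3(BJ)/def2-SVP to ωB97X-D/def2-TZVP//B3LYP-D3(BJ)/def2-SVP, in electronic energy in the gas phase, moves the barrier, counted from the reactant at its lowest located minimum, by 0.2 kcal/mol: the two values count as about the same. For the barriers themselves, keeping the structures of the saddle point and of the minima on both sides as B3LYP-D3(BJ)/def2-SVP gave them, the barrier in electronic energy above the reactant at its lowest located minimum in the gas phase is 2.2 kcal/mol at B3LYP-D3(BJ)/def2-SVP, 1.7 kcal/mol at ωB97X-D/6-311+G(d,p) and 2.0 kcal/mol at ωB97X-D/def2-TZVP.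

How does the product lie against the reactant? The calculation gives a reaction energy of -60.6 kcal/mol at B3LYP-D3(BJ)/def2-SVP in the gas phase, in electronic energy, between the reactant and the product, each at its lowest located minimum. Next comes a reaction energy of -66.7 kcal/mol at ωB97X-D/6-311+G(d,p)//B3LYP-D3(BJ)/def2-SVP in the gas phase, in electronic energy, between the reactant and the product, each at its lowest located minimum. The remaining single point brings a reaction energy of -66.4 kcal/mol at ωB97X-D/def2-TZVP//B3LYP-D3(BJ)/def2-SVP in the gas phase, in electronic energy, between the reactant and the product, each at its lowest located minimum.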